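`C[N-:9][N+:8]#[C:7]C#N.CN(C)[C:2]#[N:1]`

Five atoms make up the ring I have to follow: C7, N8, N9, C2 and N1. I write the step down as drawn: `C[N-:9][N+:8]#[C:7]C#N.CN(C)[C:2]#[N:1]>>CN(C)[c:2]1[n:9](C)[n:8][c:7](C#N)[n:1]1`. As drawn, from left to right, this step is a 1,3-dipolar cycloaddition of a nitrile imine to a cyano group. Partner A is `C[N-:9][N+:8]#[C:7]C#N`, which bears C7, N8 and N9, and partner B is `CN(C)[C:2]#[N:1]`, which bears N1 and C2.

Now I read the structures. In partner A, N9 carries a methyl group and a formal negative charge. N8 carries a formal positive charge and is bonded to N9 and C7. C7 carries a cyano group, and C7-N8 is drawn as a triple bond. In partner B, C2 carries the dimethylamino group, and N1-C2 is drawn as a triple bond. On the right, all three groups stay where they were, and the five atoms stand in one ring. Two bonds have to form. C7-N1 forms, and N9-C2 forms.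

What do I need to settle? Which of the two new bonds has come further at the saddle point? Which partner gives charge? What does bending each partner cost? How high is the climb, and where does the step end?

I start with the geometry. The transition state has lengths of 1.99 Å for C7-N1 and 2.76 Å for N9-C2 at the transition state. I set that beside the finished ring, with C7-N1 at 1.36 Å at the product end of the path and N9-C2 at 1.37 Å.

Now the bond orders. The charges are IAO charges and the bond orders are of Wiberg's kind, in the IAO basis. The bond order of C7-N1 at the transition state, 0.32, is larger than that of N9-C2, 0.07. In terms of progress, C7-N1 has made 25% of its change in bond order at the transition state, and N9-C2 has made 6% of its change in bond order. The bonds present from the start show a bond order of 2.54 for N1-C2, a bond order of 1.89 for C7-N8 and a bond order of 1.48 for N8-N9.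

I turn to the path itself. Along the path N9-C2 lags behind C7-N1. The path runs in two stages through a single transition state, with no minimum between them. The saddle point is early.

Next, the flow of charge. Partner B has given up 0.19 e of charge at the transition state, and partner A has taken up 0.19 e of charge at the transition state.

Then the cost of shaping the partners. Unless something else is named, barriers are counted from the separated molecules and given in free energy (low modes after Grimme, 1 M), in the gas phase, at B3LYP-D3(BJ)/def2-SVP. The electronic distortion energy of partner A at B3LYP-D3(BJ)/def2-SVP in the gas phase, 15.9 kcal/mol, is larger than that of partner B, 1.1 kcal/mol. Once bent, the two partners meet with an electronic interaction energy of -15.9 kcal/mol between the two distorted partners at the transition state at B3LYP-D3(BJ)/def2-SVP in the gas phase.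

What remains is the height. The calculation gives a barrier of 11.9 kcal/mol in free energy (low modes after Grimme, 1 M) above the separated molecules at B3LYP-D3(BJ)/def2-SVP in the gas phase. For the end of the step, I have a reaction energy that comes to -67.4 kcal/mol in free energy (low modes after Grimme, 1 M) between the separate, relaxed molecules of the two sides at B3LYP-D3(BJ)/def2-SVP in the gas phase.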